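The ring in which the bonds change holds six atoms at the saddle point of `FC(F)(F)O/[CH:6]=[CH:5]/[CH2:1][S:4][C:2]#[N:3]>>FC(F)(F)O[C@@H:6]([N:3]=[C:2]=[S:4])[CH:5]=[CH2:1]`: N3, C2, S4, C1, C5 and C6. On the left, C1 carries the sulfur S4, and S4 carries the cyano group made of C2 and N3. C1 is also joined to C5, and C5-C6 is a double bond whose end C6 bears the oxygen of the trifluoromethoxy group.

Which bonds must change? N3-C6 forms and S4-C1 breaks. C2-S4 rises to a double bond, C1-C5 rises to a double bond, and C5-C6 drops to a single bond. N3-C2, a triple bond on the left, is a double bond on the right. The oxygen stays on C6 throughout. As drawn, from left to right, this step is a [3,3]-sigmatropic rearrangement of an allylic cyanate or thiocyanate to an isocyanate or isothiocyanate.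

How high is the barrier, and how far does its number differ from level to level? The saddle point and the minima on both sides were optimised at B3LYP-D3(BJ)/def2-SVP, and every other level here is a single point on those structures. The setting, unless another is named: electronic energy, B3LYP-D3(BJ)/def2-SVP, the gas phase; a barrier is measured from the reactant at its lowest located minimum. For this step, the calculation finds an 18.4 kcal/mol barrier at B3LYP-D3(BJ)/def2-SVP in the gas phase, in electronic energy, above the reactant at its lowest located minimum.

What do the two other levels give for this saddle point? The first single point yields a 26.1 kcal/mol barrier at M06-2X/def2-TZVP//B3LYP-D3(BJ)/def2-SVP in the gas phase, in electronic energy, above the reactant at its lowest located minimum. The second yields a 27.5 kcal/mol barrier at ωB97X-D/def2-TZVP//B3LYP-D3(BJ)/def2-SVP in the gas phase, in electronic energy, above the reactant at its lowest located minimum.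

Where does the product stand relative to the reactant? The geometry's own level assigns the step a -10.2 kcal/mol reaction energy at B3LYP-D3(BJ)/def2-SVP in the gas phase, in electronic energy, between the reactant and the product, each at its lowest located minimum. The first single point assigns it a -3.6 kcal/mol reaction energy at M06-2X/def2-TZVP//B3LYP-D3(BJ)/def2-SVP in the gas phase, in electronic energy, between the reactant and the product, each at its lowest located minimum. The second assigns it a -4.5 kcal/mol reaction energy at ωB97X-D/def2-TZVP//B3LYP-D3(BJ)/def2-SVP in the gas phase, in electronic energy, between the reactant and the product, each at its lowest located minimum.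

How large is the shift in the barrier at each single point, set against the geometry's own level? In electronic energy in the gas phase, the change from B3LYP-D3(BJ)/def2-SVP to M06-2X/def2-TZVP//B3LYP-D3(BJ)/def2-SVP raises the barrier, counted from the reactant at its lowest located minimum, by 7.7 kcal/mol. For the second single point, in electronic energy in the gas phase, the change from B3LYP-D3(BJ)/def2-SVP to ωB97X-D/def2-TZVP//B3LYP-D3(BJ)/def2-SVP raises the barrier, counted from the reactant at its lowest located minimum, by 9.1 kcal/mol.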